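`C[CH2:8][C:6](=O)[C:9](N)=[C:4]=N`

The bonds of this step change in a ring of four atoms at the saddle point: C4, C6, C8 and C9. The reactant `C[CH2:8][C:6](=O)[C:9](N)=[C:4]=N` holds these atoms in an open chain. C8 is the methylene carbon of the ethyl group and is bonded to the carbonyl carbon C6. C6 is bonded to C9, which carries the amino group. C9 has a double bond to C4, and C4 has a double bond to nitrogen.

What has to happen to reach the product `[H]/N=[C:4]1\[C:6](=O)[C:9]1(N)[CH2:8]C`? C8-C6 breaks, and the ethyl group is lost from the carbonyl carbon. C8-C9 forms, so C9 bears both the ethyl group and the amino group. C6-C4 forms in the same step, and C9-C4 drops to a single bond. The product as drawn has a ring of three carbon atoms, C4, C6 and C9, with the carbonyl group at C6 and a double bond to nitrogen at C4.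

Where do the structures come from? The saddle point and the minima on both sides were optimised at B3LYP-D3(BJ)/def2-SVP in the gas phase. Every other level in this text is a single point on those structures.

How high is the saddle point, and where does the path end? Barriers are counted from the minimum at the reactant end of the path; unless something else is named they are given in electronic energy, in the gas phase, at B3LYP-D3(BJ)/def2-SVP. For the climb out of the reactant, the calculation gives a barrier of 76.5 kcal/mol in electronic energy above the minimum at the reactant end of the path at B3LYP-D3(BJ)/def2-SVP in the gas phase. The step comes with a reaction energy in electronic energy between the minima at the two ends of the path at B3LYP-D3(BJ)/def2-SVP in the gas phase that comes to 36.9 kcal/mol.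

How far do these numbers differ at another level? One single point keeps the basis set of the geometry's level. It gives a barrier of 76.8 kcal/mol in electronic energy above the minimum at the reactant end of the path at B3LYP/def2-SVP//B3LYP-D3(BJ)/def2-SVP in the gas phase. For the two ends it gives a reaction energy in electronic energy between the minima at the two ends of the path at B3LYP/def2-SVP//B3LYP-D3(BJ)/def2-SVP in the gas phase that comes to 37.3 kcal/mol. In electronic energy in the gas phase, the change from B3LYP-D3(BJ)/def2-SVP to B3LYP/def2-SVP//B3LYP-D3(BJ)/def2-SVP moves the barrier, counted from the minimum at the reactant end of the path, by 0.3 kcal/mol, which counts as about the same.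

What of a different functional and a different basis set? Two levels are left, and they share one basis set. Take M06-2X/def2-TZVP next. Here the step has a barrier of 76.2 kcal/mol in electronic energy above the minimum at the reactant end of the path at M06-2X/def2-TZVP//B3LYP-D3(BJ)/def2-SVP in the gas phase. Its two ends are set apart by a reaction energy in electronic energy between the minima at the two ends of the path at M06-2X/def2-TZVP//B3LYP-D3(BJ)/def2-SVP in the gas phase that comes to 37.8 kcal/mol. In electronic energy in the gas phase, the change from B3LYP-D3(BJ)/def2-SVP to M06-2X/def2-TZVP//B3LYP-D3(BJ)/def2-SVP moves the barrier, counted from the minimum at the reactant end of the path, by 0.3 kcal/mol, which counts as about the same.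

And the last level, ωB97M-V/def2-TZVP? The single point on the same structures gives a barrier of 77.0 kcal/mol in electronic energy above the minimum at the reactant end of the path at ωB97M-V/def2-TZVP//B3LYP-D3(BJ)/def2-SVP in the gas phase. For the ends of the step there is a reaction energy in electronic energy between the minima at the two ends of the path at ωB97M-V/def2-TZVP//B3LYP-D3(BJ)/def2-SVP in the gas phase that comes to 36.1 kcal/mol. In electronic energy in the gas phase, the change from B3LYP-D3(BJ)/def2-SVP to ωB97M-V/def2-TZVP//B3LYP-D3(BJ)/def2-SVP moves the barrier, counted from the minimum at the reactant end of the path, by 0.5 kcal/mol, which counts as about the same.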